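The forecaster could see the structures of the two reactants, the bonds that change, the level and the medium; it could see no energy, no length and no charge of the calculation. The step in view is `CO/[CH:5]=[CH:8]/[CH:7]=[CH2:9].C[C:2](C=O)=[CH2:4]>>CO[C@@H:5]1[CH:8]=[CH:7][CH2:9][CH2:4][C@:2]1(C)C=O`. The step drawn here, read from left to right, is a Diels-Alder reaction. Partner A is `[CH2:9]=[CH:7]/[CH:8]=[CH:5]/OC`, which bears C5, C7, C8 and C9, and partner B is `[CH2:4]=[C:2](C)C=O`, which bears C2 and C4.

Partner A carries a methoxy group on C5, and its four-carbon chain runs C5, C8, C7, C9. Partner B carries a methyl group and a formyl group on C2, and C4 is its methylene end. Two bonds form, C9-C4 and C5-C2, and a six-membered ring closes. C7-C8 rises to a double bond, while C9-C7, C8-C5 and C4-C2 each drop to a single bond. In the product, C2 carries four carbon neighbours.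

The forecaster reasoned that the methoxy group on C5 would push electron density toward the terminus C9. The forecaster reasoned that the aldehyde group on C2 would withdraw density and leave C4 the more electron-poor end of its double bond. C9-C4 should therefore form further along, since it would join the two most polarised atoms. The forecaster expected C5-C2 to stay long and loose between its two substituted carbons. The forecaster judged that the methoxy group and the aldehyde group would suit each other electronically. That match should bring the barrier below that of unactivated partners, while contact between the methyl group on C2 and the carbon C5 should raise it again somewhat. The forecaster concluded that the transition state would be early because the step should release energy and the new bonds would be only partial there.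

The optimised transition state has C9-C4 at 2.03 Å at the transition state. The forecast of 2.10 Å for C9-C4 is 0.07 Å longer than the calculated value and counts as a hit. The second forming bond stands at C5-C2 at 2.71 Å. The forecast of 2.60 Å for C5-C2 is 0.11 Å shorter than the calculated value and counts as a hit. The saddle point has a single imaginary frequency of 436i cm-1, and C9-C4 makes up 90% of the stretching of the two forming bonds in the imaginary mode. In the product the two new bonds settle at C9-C4 at 1.54 Å at the product end of the path and C5-C2 at 1.59 Å.

The energies come next, and here the level is ωB97M-V/def2-TZVP//B3LYP-D3(BJ)/def2-SVP in the gas phase, energies are told in electronic energy and a barrier is measured from the separated molecules, save where something else is named. Reaching the saddle point has a price, and partner A needs 15.5 kcal/mol of electronic energy to distort partner A into its transition-state shape at B3LYP-D3(BJ)/def2-SVP in the gas phase. Partner B needs 13.3 kcal/mol of electronic energy to distort partner B into its transition-state shape at B3LYP-D3(BJ)/def2-SVP in the gas phase. Against these costs stands an electronic interaction energy of -19.0 kcal/mol between the two distorted partners at the transition state at B3LYP-D3(BJ)/def2-SVP in the gas phase. A first figure for the climb is a 9.7 kcal/mol barrier above the separated molecules, in electronic energy at B3LYP-D3(BJ)/def2-SVP in the gas phase. The second figure is a 17.6 kcal/mol barrier above the separated molecules, in electronic energy at ωB97M-V/def2-TZVP//B3LYP-D3(BJ)/def2-SVP in the gas phase. The blind forecast of 14.0 kcal/mol for the barrier in electronic energy above the separated molecules at ωB97M-V/def2-TZVP//B3LYP-D3(BJ)/def2-SVP in the gas phase lies 3.6 kcal/mol under the calculated value. For the whole step the calculation has a reaction energy that comes to -37.8 kcal/mol between the separate, relaxed molecules of the two sides, in electronic energy at ωB97M-V/def2-TZVP//B3LYP-D3(BJ)/def2-SVP in the gas phase.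

For the bonds themselves, the charges are IAO charges and the bond orders are of Wiberg's kind, in the IAO basis, at B3LYP-D3(BJ)/def2-SVP. How far have the two forming bonds come at the transition state? The calculation assigns a C9-C4 bond order of 0.49 at the transition state and a C5-C2 bond order of 0.14. Within partner A stand a C7-C8 bond order of 1.35, a C9-C7 bond order of 1.43 and a C8-C5 bond order of 1.49. Partner B has a C4-C2 bond order of 1.40. C9-C4 has covered 48% of the way to its product bond order, and C5-C2 has covered 15% of the way to its product bond order. The two forming bonds have made 32% of their change in bond order on average. The blind forecast that the transition state would be early holds: this is an early transition state.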